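Which bonds are made and lost when this phenyl-bearing pyrone meets acetylene, and what sits at the atoms that react?

Let us read the groups straight off the drawn reaction, `O=c1o[c:2](-c2ccccc2)[cH:7][cH:3][cH:1]1.[CH:9]#[CH:5]>>O=C1O[C@@:2]2(c3ccccc3)[CH:7]=[CH:3][C@@H:1]1[CH:9]=[CH:5]2`.

As drawn, from left to right, this step is a Diels-Alder reaction of a 2-pyrone with an alkyne.

Look at the left side, where two molecules stand. The pyrone is a six-membered ring of five carbons and one oxygen, and one of those carbons is a carbonyl carbon. C2 carries the phenyl group and is bonded to the ring oxygen. C1 carries one hydrogen and is bonded to the carbonyl carbon. Between these two reacting atoms lie C7 and C3, each with one hydrogen. The partner is acetylene, in which C9 and C5 are joined by a triple bond and each carries one hydrogen.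

The right side holds one molecule, a bicyclic lactone. Two bonds form: C1-C9 and C2-C5. The drawing shows no bond broken. Written with localised double bonds, the pyrone has one between C1 and C3 and one between C7 and C2. C1-C3 drops to a single bond, and C7-C2 drops to a single bond. C3-C7 rises to a double bond. C9-C5 drops to a double bond.

C1 and C2 are now the two bridgeheads, each with four single bonds. Three bridges link them: the carbonyl carbon with the ring oxygen, C3 with C7, and C9 with C5. Both bridgeheads are drawn as stereocentres.

The geometries come from B3LYP-D3(BJ)/def2-SVP and stay the same at both levels; the comparison is of electronic energies in the gas phase; reaction energies are differences between the separate, relaxed molecules of the two sides. The reaction energy of this step is -25.1 kcal/mol at B3LYP/def2-SVP, -32.6 kcal/mol at B3LYP-D3(BJ)/def2-SVP, a shift of -7.5 kcal/mol. For this class (389 counted steps), shifts run from -10.6 kcal/mol to -7.8 kcal/mol in eight cases of ten, with a median of -9.0 kcal/mol; among those counted, this step lies over that span. For a further step of this class, its reaction energy at B3LYP/def2-SVP less 9.0 kcal/mol stands for the one at B3LYP-D3(BJ)/def2-SVP; the margin is 1.6 kcal/mol, as far as that span reaches from the median; it is the shift's spread that the margin measures: how near either level comes to the true value is another matter. Applied to this step, the rule turns -25.1 kcal/mol into -34.1 kcal/mol (less 9.0 kcal/mol); at B3LYP-D3(BJ)/def2-SVP the calculation gives -32.6 kcal/mol; the difference, 1.5 kcal/mol, is inside the margin; since the margin is the span's longer side, a step beyond the end nearer the median can still lie inside it.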